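In `C=[C:2]=[CH:5][C:1](N)(N)[OH:3]>>C=[C:2]([OH:3])[CH:5]=[C:1](N)N`, which bonds have to be made and broken, and what does the calculation say about the barrier of this step?

The bond to be made is C2-O3, and the bond to be broken is C1-O3. What changes in this step is this: a carbon-oxygen bond forms, a carbon-oxygen bond breaks, a carbon-carbon single bond becomes a double bond and a carbon-carbon double bond becomes a single bond; the class of this step holds steps that start from one molecule, taken from two public data sets and computed anew, that share one pattern of such changes with it. The sorting looks at the changing bonds and at which of them share an atom, at nothing beyond in the molecule; the members hold up to 10 non-hydrogen atoms.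

Let us read the reactant, `C=[C:2]=[CH:5][C:1](N)(N)[OH:3]`, along its chain of four carbons. It is an allene: a methylene carbon is double-bonded to C2, and C2 is double-bonded to C5. C5 carries one hydrogen and a single bond to C1. C1 is a saturated carbon bearing two amino groups and a hydroxyl group, whose oxygen is O3. Both molecules are neutral open chains, and no atom in them carries a formal charge. The hydroxyl group passes from C1 to C2, two carbons that are each bonded to C5 and have no bond to each other. At the saddle point, the reacting atoms C1, C5, C2 and O3 form a ring of four atoms. C2-C5 drops to a single bond, and C1-C5 rises to a double bond. The product, `C=[C:2]([OH:3])[CH:5]=[C:1](N)N`, is a diene: C2 now bears the hydroxyl group, and C1 bears only its two amino groups, at the end of the new double bond to C5.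

Gas phase, electronic energies, barriers from the minimum at the reactant end of the path; the geometries come from B3LYP-D3(BJ)/def2-SVP. This step's barrier reads 41.8 kcal/mol at B3LYP-D3(BJ)/def2-SVP and 46.4 kcal/mol at ωB97M-V/def2-TZVP, a move by +4.6 kcal/mol. The class's own record, 302 steps computed alike: a median move of +0.7 kcal/mol, eight of ten from -1.5 kcal/mol to +4.4 kcal/mol: this step lies over the upper end of that span. The class moves by +0.7 kcal/mol in the median, by less than its allowance; on a single step the median may help or not; for a next step of this class computed alike, add the class's median to its barrier at B3LYP-D3(BJ)/def2-SVP and allow 3.7 kcal/mol either way for the barrier at ωB97M-V/def2-TZVP: of the steps counted, eight of ten or more bear that out. Taken as it is, this step's barrier at B3LYP-D3(BJ)/def2-SVP misses the one at ωB97M-V/def2-TZVP by 4.6 kcal/mol; the class's median added gives a sum of 42.5 kcal/mol, 3.9 kcal/mol away: outside the allowance. This step belongs to the 302 steps counted.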